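Structures first, with the whole step as drawn: `CC(C)C[C:5](=[O:9])[CH:10]=[C:7]=[O:1].C[C:2]#[C:4]C>>CC(C)C[c:5]1[o:9][c:2](C)[c:4](C)[c:7](=[O:1])[cH:10]1`. C5 carries the isobutyl group and the carbonyl oxygen O9, while C10 bears one hydrogen and links C5 to C7, the central ketene carbon, which holds O1. C2 and C4 are the alkyne carbons, each with one methyl group. Two bonds form, O9-C2 and C7-C4. The product has a six-membered ring with one oxygen in it. The step drawn here, read from left to right, is a [4+2] cycloaddition of an alpha-oxoketene with an alkyne to a 4H-pyran-4-one.

The forecaster thought the two methyl groups would raise the nucleophilicity of the alkyne a little. It reasoned that an unactivated alkyne would still be a poor dienophile, and that the triple bond would have to bend considerably at the saddle point. The forecaster argued that the alpha-oxoketene would be a highly reactive heterodiene once the cumulene lost its linearity. So the barrier should stand under a simple all-carbon case with an alkyne and should still not be low. The forecaster expected the step to release energy, since a pi bond of the alkyne and a pi bond of the cumulene would be traded for two new sigma bonds.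

Now the height of the climb. What follows is electronic energy at ωB97M-V/def2-TZVP on geometries from B3LYP-D3(BJ)/def2-SVP in the gas phase wherever nothing else is named, with each barrier counted from the complex of the two partners. The calculation gives a 26.4 kcal/mol barrier in electronic energy above the complex of the two partners at ωB97M-V/def2-TZVP//B3LYP-D3(BJ)/def2-SVP in the gas phase. The blind forecast of 25.0 kcal/mol for the barrier in electronic energy above the complex of the two partners at ωB97M-V/def2-TZVP//B3LYP-D3(BJ)/def2-SVP in the gas phase came out 1.4 kcal/mol too low, which counts as a hit.

That is one barrier of several for the same saddle point. Next comes a 26.8 kcal/mol barrier in electronic energy with zero-point energy above the complex of the two partners at ωB97M-V/def2-TZVP//B3LYP-D3(BJ)/def2-SVP in the gas phase. Then there is a 25.6 kcal/mol barrier in enthalpy above the complex of the two partners at ωB97M-V/def2-TZVP//B3LYP-D3(BJ)/def2-SVP in the gas phase.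

The free energy of activation is the difference in Gibbs free energy between the saddle point and the starting minimum, the quantity that enters a rate through transition state theory. Its first version here is a 28.7 kcal/mol barrier in free energy (harmonic, 1 atm) above the complex of the two partners at ωB97M-V/def2-TZVP//B3LYP-D3(BJ)/def2-SVP in the gas phase. Treating the low modes separately brings a 28.1 kcal/mol barrier in free energy (low modes after Grimme, 1 atm) above the complex of the two partners at ωB97M-V/def2-TZVP//B3LYP-D3(BJ)/def2-SVP in the gas phase. With the other standard state, the harmonic version shows a 28.7 kcal/mol barrier in free energy (harmonic, 1 M) above the complex of the two partners at ωB97M-V/def2-TZVP//B3LYP-D3(BJ)/def2-SVP in the gas phase.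

Now keep the geometries and swap the method. With the saddle point and the minima on both sides kept as optimised at B3LYP-D3(BJ)/def2-SVP, the barrier in electronic energy above the complex of the two partners in the gas phase comes to 20.8 kcal/mol at B3LYP-D3(BJ)/def2-SVP, 26.8 kcal/mol at M06-2X/6-311+G(d,p), 26.5 kcal/mol at ωB97X-D/6-311+G(d,p), 27.2 kcal/mol at ωB97X-D/def2-TZVP and 26.4 kcal/mol at ωB97M-V/def2-TZVP. Set against the geometry's own level, going from B3LYP-D3(BJ)/def2-SVP to M06-2X/6-311+G(d,p)//B3LYP-D3(BJ)/def2-SVP, in electronic energy in the gas phase, raises the barrier, counted from the complex of the two partners, by 6.0 kcal/mol.

Solvent comes last. Going from the gas phase to the SMD (solvation model based on density) continuum model of toluene at B3LYP-D3(BJ)/def2-SVP, in electronic energy, moves the barrier, counted from the complex of the two partners, by 0.1 kcal/mol, which counts as about the same. Turning to the other medium, going from the gas phase to the SMD (solvation model based on density) continuum model of acetonitrile at B3LYP-D3(BJ)/def2-SVP, in electronic energy, moves the barrier, counted from the complex of the two partners, by 0.9 kcal/mol, which counts as about the same.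

Last, where the step leads. The step shows a reaction energy in electronic energy between the minima at the two ends of the path at ωB97M-V/def2-TZVP//B3LYP-D3(BJ)/def2-SVP in the gas phase that comes to -50.7 kcal/mol. The blind forecast of -52.0 kcal/mol for the reaction energy in electronic energy between the minima at the two ends of the path at ωB97M-V/def2-TZVP//B3LYP-D3(BJ)/def2-SVP in the gas phase came out 1.3 kcal/mol too low, which counts as a hit.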